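What can be read from the drawings before any energy is asked for? In `Br[c:3]1[cH:8][cH:6]o[cH:4]1` the bromine stands on C3, and C3 is bonded to C4 and C8. C4 and C6 are the two ring carbons bonded to the oxygen, and they are the reacting ends of the ring. C4 stands directly beside the bromine-bearing carbon. C6 is joined to C8, which carries only hydrogen. In `CC/[CH:9]=[CH:7]/C=O` the double bond runs from C9, which bears the ethyl group, to C7, which bears the aldehyde group.

Which bonds have to change? Two new carbon-carbon bonds must form, and the ends can be paired in two ways. The para paths form C4-C9 and C6-C7, and the meta paths form C6-C9 and C4-C7. In all four paths C8-C3 rises to a double bond, while C6-C8, C3-C4 and C7-C9 drop to single bonds. Each pairing comes as an endo and an exo path. In all four transition states the aldehyde's carbonyl group is s-cis to the reacting double bond beside it, and in each the reacting atoms form a ring of six atoms. The endo para path ends in `CC[C@@H]1[C@@H](C=O)[C@H]2C=C(Br)[C@@H]1O2`, the exo para path in `CC[C@@H]1[C@@H](C=O)[C@@H]2C=C(Br)[C@H]1O2`, the endo meta path in `CC[C@@H]1[C@@H](C=O)[C@@H]2O[C@H]1C=C2Br` and the exo meta path in `CC[C@H]1[C@H](C=O)[C@@H]2O[C@H]1C=C2Br`.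

What could be said from these structures alone? The forecaster reasoned that the lone pairs of the bromine would raise the orbital weight on C4 and make it the more nucleophilic end. It reasoned that C9 would be the electron-poor end of the double bond. The forecaster argued that matching these ends would give the para pairing. The forecaster thought that the meta pairing would mismatch them and would press the aldehyde group against the halogen. The forecaster expected that both para paths would lie below both meta paths. The forecaster expected that the endo para path would have the lowest barrier of the four. The exo para path was expected to come second, since its ethyl group should be pushed against the bromine. The forecaster judged that the endo meta path would be the highest, since it should bring the aldehyde group inward against C3 and its bromine. The exo meta path was expected to sit below it, with the aldehyde group turned outward.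

What do the four barriers come to? The level is ωB97M-V/def2-TZVP//B3LYP-D3(BJ)/def2-SVP in the gas phase and the energies are given in electronic energy, unless something else is named; a barrier is counted from the separated molecules. The blind forecast that the barriers would rise in the order the endo para path, the exo para path, the exo meta path and the endo meta path holds as far as the calculation tells them apart: in rising order of the barrier in electronic energy above the separated molecules at ωB97M-V/def2-TZVP//B3LYP-D3(BJ)/def2-SVP in the gas phase: the endo para path, 19.1 kcal/mol; the endo meta path, 20.2 kcal/mol, and the exo meta path, 20.5 kcal/mol, and the exo para path, 20.6 kcal/mol, about the same.

Two paths carry the endo label and differ in the pairing of the ends. What separates them? The endo para path is favoured over the endo meta path, of the paths computed. The barrier in electronic energy above the separated molecules at ωB97M-V/def2-TZVP//B3LYP-D3(BJ)/def2-SVP in the gas phase of the endo meta path lies 1.1 kcal/mol above that of the endo para path. And the two exo paths? The barrier in electronic energy above the separated molecules at ωB97M-V/def2-TZVP//B3LYP-D3(BJ)/def2-SVP in the gas phase of the exo para path lies 1.5 kcal/mol above that of the endo para path. The barrier in electronic energy above the separated molecules at ωB97M-V/def2-TZVP//B3LYP-D3(BJ)/def2-SVP in the gas phase of the exo meta path lies 1.4 kcal/mol above that of the endo para path. How wide is the whole spread? The calculation comes to a range of 1.5 kcal/mol between the lowest and the highest value of the barrier in electronic energy above the separated molecules at ωB97M-V/def2-TZVP//B3LYP-D3(BJ)/def2-SVP in the gas phase in the series.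

How do the products compare? In rising order of the reaction energy in electronic energy between the separate, relaxed molecules of the two sides at ωB97M-V/def2-TZVP//B3LYP-D3(BJ)/def2-SVP in the gas phase: the exo para path, -13.3 kcal/mol, and the exo meta path, -13.0 kcal/mol, and the endo para path, -12.8 kcal/mol, and the endo meta path, -12.5 kcal/mol, about the same.

Now the transition states. Bond orders are Wiberg bond orders in the IAO basis, at B3LYP-D3(BJ)/def2-SVP. Where on the path do they stand? The transition state is central in all four paths.

How far has each new bond come? Begin with the para pair. C6-C7 has made 26% of its change in bond order at the transition state of the endo para path, while C4-C9 has made 60% of its change in bond order. Its exo partner brings the same two bonds: C6-C7 has made 29% of its change in bond order at the transition state of the exo para path, while C4-C9 has made 57% of its change in bond order.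

What of the meta pair, where C4 takes C7? C6-C9 has made 61% of its change in bond order at the transition state of the endo meta path, while C4-C7 has made 27% of its change in bond order. The exo partner comes next: C6-C9 has made 55% of its change in bond order at the transition state of the exo meta path, while C4-C7 has made 32% of its change in bond order.

How evenly do the two bonds share the work at each transition state? In rising order of the synchronicity at the transition state: the endo para path, 0.60, and the endo meta path, 0.61, about the same; the exo para path, 0.68; the exo meta path, 0.74.

How much of all this hangs on the energy method? The calculation also has a barrier on the endo para path of 14.3 kcal/mol in electronic energy above the separated molecules at B3LYP-D3(BJ)/def2-SVP in the gas phase. Beside it stands a barrier on the exo para path of 16.2 kcal/mol in electronic energy above the separated molecules at B3LYP-D3(BJ)/def2-SVP in the gas phase. Next comes a barrier on the endo meta path of 15.6 kcal/mol in electronic energy above the separated molecules at B3LYP-D3(BJ)/def2-SVP in the gas phase. The fourth entry is a barrier on the exo meta path of 16.8 kcal/mol in electronic energy above the separated molecules at B3LYP-D3(BJ)/def2-SVP in the gas phase.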